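The question is which bonds change in the step below, between which labelled atoms, and what the calculation gives for its barrier. The reaction as drawn is `C[C@H:7]1[CH:2]=[C:9](c2cc(F)cc(F)c2)[CH2:1][C:3](=O)[O:5]1>>C/[CH:7]=[CH:2]\[C:9](c1cc(F)cc(F)c1)=[CH2:1].O=[C:3]=[O:5]`. In the reactant `C[C@H:7]1[CH:2]=[C:9](c2cc(F)cc(F)c2)[CH2:1][C:3](=O)[O:5]1`, C7 bears a methyl group and one hydrogen and is a stereocentre, C9 bears an aryl group with a fluorine atom at each meta position, C2 bears one hydrogen, C1 is a methylene carbon, and C3 is a carbonyl carbon. The step drawn here, read from left to right, is a retro-hetero-Diels-Alder loss of carbon dioxide from a 3,6-dihydro-2-pyranone to a diene. The reactant is a six-membered ring of C7, C2, C9, C1, C3 and O5, with its one carbon-carbon double bond at C2-C9 and its ester group at C3 and O5. Two bonds break: C1-C3 and C7-O5. C3 and O5 leave as carbon dioxide, `O=[C:3]=[O:5]`, and O5-C3 rises to a double bond. The four carbons C1, C9, C2 and C7 form the chain of the diene `[CH2:1]=[C:9](/[CH:2]=[CH:7]\C)c1cc(F)cc(F)c1`: C1-C9 rises to a double bond, C2-C7 rises to a double bond, and C9-C2 drops to a single bond. In the diene the aryl group stands on the internal carbon C9, next to the terminal methylene carbon C1, and the methyl group stands on the opposite end of the chain, at C7. The stereocentre at C7 is gone, and the double bond C2-C7 is drawn Z, with the methyl group and C9 cis. The barriers told here are electronic energies, all at B3LYP-D3(BJ)/def2-SVP; nothing was optimised in a solvent model: the gas-phase geometries are kept, and the energy in such a model is computed on them as they are; a barrier is counted from the reactant at its lowest located minimum. For this step the calculation gives a barrier of 43.0 kcal/mol in the gas phase and of 40.1 kcal/mol in a conductor-like polarizable continuum model of acetonitrile: a change of -2.9 kcal/mol. Taking the 493 counted steps of the class together, the shift of the barrier has -2.4 kcal/mol as its median and -4.2 kcal/mol to -0.8 kcal/mol as the span of eight in ten; this step is one of the counted; it lies within that span. Where a further step of this class comes in, the estimate of the barrier in the conductor-like model of acetonitrile is the value in the gas phase less 2.4 kcal/mol, in most cases within 1.8 kcal/mol, the span's greatest distance from the median; the margin tells how well the one medium's barrier can stand in for the other's, nothing on the continuum model's accuracy; more than half of the median shift is margin here (1.8 kcal/mol of 2.4 kcal/mol): the direction carries to a further step, the size much less so. This step's barrier by the rule is 43.0 kcal/mol less 2.4 kcal/mol, which is 40.6 kcal/mol; the calculation in the conductor-like model of acetonitrile gives 40.1 kcal/mol; the two lie 0.5 kcal/mol apart, inside the margin; without the 2.4 kcal/mol of the rule the gap is 2.9 kcal/mol.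

How often such an estimate holds was counted on some computed cases of the class; for further cases it may hold less often.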